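`Fc1c(F)c(F)c(/[CH:2]=[CH:5]/[O:3][CH2:9][C:1]#[CH:4])c(F)c1F>>Fc1c(F)c(F)c([C@@H:2]([CH:4]=[C:1]=[CH2:9])[CH:5]=[O:3])c(F)c1F`

`CCOC(=O)/[CH:2]=[CH:5]/[O:3][CH2:9][C:1]#[CH:4]>>CCOC(=O)[C@H:2]([CH:4]=[C:1]=[CH2:9])[CH:5]=[O:3]`

The pair shown is made of two reactions of a single class: from left to right as drawn, a propargyl Claisen-type [3,3]-sigmatropic rearrangement to an allene each time.

Both reactions are built on the same core of labelled atoms, and each label stands at the same place in both. On the left-hand side, O3 joins two carbon arms. One runs through the methylene carbon C9 to the alkyne carbons C1 and C4, with C4 at the chain end carrying a hydrogen. The other runs through C5 to the alkene carbon C2. The right-hand side of each reaction has an open-chain core with an aldehyde at one end, made of C5 and O3, and an allene at the other, made of C4, C1 and C9, with C9 as a methylene end. C2 stands between the two, bonded to both C5 and C4.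

The right-hand side has a new carbon-carbon bond, C2-C4, and O3-C9 is gone. C5-O3 rises to a double bond, C9-C1 rises to a double bond, C2-C5 drops to a single bond, and C1-C4 goes from triple to double.

The one thing changed is the group on C2. The pentafluorophenyl member carries a pentafluorophenyl ring there, joined through a ring carbon. The ethoxycarbonyl member carries an ethoxycarbonyl group, joined through its carbonyl carbon. On both sides of each reaction, the group sits directly on C2, an atom whose bonds change.

Lower means more negative or less positive, and a lower member is named only where the two differ by more than 1.0 kcal/mol; the structures of reactants and products were optimised once, at B3LYP-D3(BJ)/def2-SVP, and their harmonic frequencies come from that level too; a reaction energy is, for both members, the difference between the reactant and the product, each at its lowest located minimum, left-hand side subtracted from right-hand side; what is compared throughout is the reaction energy at B3LYP-D3(BJ)/def2-SVP in the gas phase; free energy is meant at 298.15 K, with each molecule as an ideal gas at 1 atm.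

In electronic energy the reaction energy of the pentafluorophenyl member is -19.6 kcal/mol and that of the ethoxycarbonyl member -15.9 kcal/mol; the two differ by 3.7 kcal/mol, with the pentafluorophenyl member the lower.

In free energy the pentafluorophenyl member shows a reaction energy of -20.6 kcal/mol, the ethoxycarbonyl member one of -18.2 kcal/mol: a difference of 2.4 kcal/mol, and the pentafluorophenyl member lies lower.

Subtracting the pentafluorophenyl member's reaction energy from the ethoxycarbonyl member's gives the energy of a formal exchange: the ethoxycarbonyl member's reaction forwards, the pentafluorophenyl member's backwards.

The step from electronic energy to free energy changes the reaction energy of the pentafluorophenyl member by -1.0 kcal/mol and that of the ethoxycarbonyl member by -2.3 kcal/mol: the difference goes from +3.7 kcal/mol to +2.4 kcal/mol, a change of 1.3 kcal/mol.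

From 54 reactions of this class 79 pairs were formed and counted: a reaction energy shifts by 1.2 kcal/mol in the median, a difference by 0.9 kcal/mol (sizes only); eight in ten differences change by 1.5 kcal/mol at most; of 69 pairs with a lower member in electronic energy, that member is still the lower in free energy in 67, the other one in none, and the call is too close in 2; this pair is part of that count.

For a pair of the class that was not counted, no correction is applied: the difference in electronic energy is taken over in free energy, and eight times out of ten that misses by 1.5 kcal/mol or less; of the 69 ranked pairs the ranking survives in 67; the 0.9 kcal/mol of a difference compares with 1.2 kcal/mol for a reaction energy on its own: larger, though not double; the counts compare one setting with the other and give no verdict on the harmonic treatment.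

This pair: a change of 1.3 kcal/mol in the difference, within the 1.5 kcal/mol that covers eight pairs in ten; the ranking is the same both times: the pentafluorophenyl member lies lower in electronic energy and in free energy.

How often such an estimate holds was counted on some computed cases of the class; for further cases it may hold less often.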